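`CC(C)[C:6]#[N+:2][O-:8].CC[C:5]#[CH:1]`

Five atoms make the ring I have to watch. C6, N2 and O8 come from one partner, C1 and C5 from the other. I write the step down as drawn: `CC(C)[C:6]#[N+:2][O-:8].CC[C:5]#[CH:1]>>CC[c:5]1[c:6](C(C)C)[n:2][o:8][cH:1]1`. As drawn, from left to right, this step is a 1,3-dipolar cycloaddition of a nitrile oxide to an alkyne.

Now I read the left side atom by atom. In `CC(C)[C:6]#[N+:2][O-:8]`, C6 carries the isopropyl group and a triple bond joins it to N2. N2 bears the formal positive charge. O8 is bonded to N2 alone and bears the formal negative charge. In `[CH:1]#[C:5]CC`, C5 carries the ethyl group, C1 carries one hydrogen, and a triple bond joins the two.

Next the right side. In `CC[c:5]1[cH:1][o:8][n:2][c:6]1C(C)C`, the ring runs O8, C1, C5, C6, N2 and back to O8. The ethyl group stays on C5, the isopropyl group stays on C6, and the hydrogen stays on C1. I compare the two sides and pick out what is new. Two bonds form: C6-C5 and O8-C1. The two partners are joined at both ends, so the ring closes. That settles the connections. Everything else has to come from the calculation, so I fix my terms now. What follows is electronic energy at B3LYP-D3(BJ)/def2-SVP in the gas phase, with each barrier counted from the complex of the two partners, wherever nothing else is named. The bond orders are of Wiberg's kind, in the IAO basis and the charges are IAO charges.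

I hold on to C6 and C5, and to O8 and C1, the two pairs that the new bonds join. How far apart do they stand near the start of the stretch in which the bonds change? At 4% of the stretch of the path in which the bonds change, the electronic energy at B3LYP-D3(BJ)/def2-SVP in the gas phase is 13.1 kcal/mol above the complex of the two partners, with C6-C5 at 2.51 Å (bond order 0.08), O8-C1 at 2.50 Å (0.08).

I note those figures and move along the path. The path runs in one stage. Now the top of the climb. How high is it? The calculation gives a 17.3 kcal/mol barrier at B3LYP-D3(BJ)/def2-SVP in the gas phase, in electronic energy, above the complex of the two partners. Beside it stands a 20.3 kcal/mol barrier at ωB97M-V/def2-TZVP//B3LYP-D3(BJ)/def2-SVP in the gas phase, in electronic energy, above the complex of the two partners.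

I commit to that and turn to the position of the top. Where does the transition state lie? The transition state is reached at 26% of the stretch of the path in which the bonds change. Is that point early or late? Early or late is judged here by the bond orders: on average the two forming bonds have come 20% of their way at the transition state (early under 40%, late over 60%), which makes it early; the place on the way, in per cent of the stretch, is a second measure.

Now I go over the top and return to the same two bonds, C6-C5 and O8-C1. What are their lengths and bond orders on the other side? At 76% of the stretch of the path in which the bonds change, the electronic energy at B3LYP-D3(BJ)/def2-SVP in the gas phase is 28.5 kcal/mol below the complex of the two partners, with C6-C5 at 1.64 Å (bond order 0.99), O8-C1 at 1.76 Å (0.83). At 76% of that stretch the path is not yet at its end: the energy there lies 45.5 kcal/mol above the minimum at the product end of the path. For the whole step I have a reaction energy of -74.0 kcal/mol at B3LYP-D3(BJ)/def2-SVP in the gas phase, in electronic energy, between the minima at the two ends of the path.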